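What can be read off the drawing before anything is computed? The starting ring `C[C@@H:1]1[CH:5]=[C:8](c2ccc(F)cc2)[CH2:9][N:3]=[N:2]1` has six members, in the order C1, C5, C8, C9, N3, N2. C1 bears a methyl group and one hydrogen, and it is bonded to N2 of the azo unit. C5 is its neighbour on the carbon side, a ring carbon with one hydrogen, joined by the drawn double bond to C8. C8 bears the para-fluorophenyl group. C9 is a methylene carbon bonded to N3.

Which bonds must change? C1-N2 breaks and C9-N3 breaks, and the two nitrogens leave as dinitrogen. C1-C5 rises to a double bond, C8-C9 rises to a double bond, N2-N3 rises to a triple bond, and C5-C8 drops to a single bond. The whole change is `C[C@@H:1]1[CH:5]=[C:8](c2ccc(F)cc2)[CH2:9][N:3]=[N:2]1>>C/[CH:1]=[CH:5]/[C:8](c1ccc(F)cc1)=[CH2:9].[N:3]#[N:2]`.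

Where is the fork, if the list of bonds is one and the same? It lies in the shape of the diene that leaves: at C1-C5 it can be the E-alkene `C=C(/C=C/C)c1ccc(F)cc1` or the Z-alkene `C=C(/C=C\C)c1ccc(F)cc1`. The two paths are named for these products, and each also gives dinitrogen.

What would one expect from the structures alone? The forecaster reasoned that the two paths would differ solely in how the methyl group on C1 would be disposed. It pictured a pseudoequatorial methyl carried to the outer position of the diene, giving the E-alkene. It thought that a pseudoaxial methyl would swing inward towards C9, giving the Z-alkene. The forecaster argued that the inward path would start from the less stable ring conformer and would bring the methyl group close to C9 and C8 at the transition state. It expected that the E-alkene path would have the lower barrier, and it guessed a size for the gap.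

Energies are given in electronic energy at ωB97M-V/def2-TZVP//B3LYP-D3(BJ)/def2-SVP in the gas phase, unless something else is named, and a barrier is counted from the reactant at its lowest located minimum. On the order of the two paths, the blind forecast that the E-alkene path would have the lower barrier holds: the barrier in electronic energy above the reactant at its lowest located minimum at ωB97M-V/def2-TZVP//B3LYP-D3(BJ)/def2-SVP in the gas phase on the Z-alkene path, 18.2 kcal/mol, is higher than that on the E-alkene path, 12.5 kcal/mol. Concerning the size of the gap, the blind forecast of 3.0 kcal/mol for the gap by which the E-alkene path would lie below the other, both barriers taken in electronic energy above the reactant at its lowest located minimum at ωB97M-V/def2-TZVP//B3LYP-D3(BJ)/def2-SVP in the gas phase, came out 2.7 kcal/mol too small.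

What exactly is that gap, then? The barrier in electronic energy above the reactant at its lowest located minimum at ωB97M-V/def2-TZVP//B3LYP-D3(BJ)/def2-SVP in the gas phase of the Z-alkene path lies 5.7 kcal/mol above that of the E-alkene path. With both barriers in hand, the E-alkene path is favoured over the Z-alkene path, of the paths computed.

How much of this hangs on the energy method? A second pair of barriers is at hand for comparison: the barrier in electronic energy above the reactant at its lowest located minimum at B3LYP-D3(BJ)/def2-SVP in the gas phase on the Z-alkene path, 14.4 kcal/mol, is higher than that on the E-alkene path, 9.1 kcal/mol.

Does the difference between the paths exist only at the transition states? The products must be asked too: the reaction energy in electronic energy between the separate, relaxed molecules of the two sides at ωB97M-V/def2-TZVP//B3LYP-D3(BJ)/def2-SVP in the gas phase on the Z-alkene path, -33.1 kcal/mol, is higher than that on the E-alkene path, -35.4 kcal/mol.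

What sets the two transition states apart? The charges are IAO charges and the bond orders are of Wiberg's kind, in the IAO basis, at B3LYP-D3(BJ)/def2-SVP. The two paths are about the same in the mean share of their change in bond order that the two breaking bonds have made, the charge on C1, the charge on N3 and the charge on N2, all at the transition state.

That leaves the question of how evenly the two breaking bonds go. The synchronicity at the E-alkene transition state, 0.89, is smaller than that at the Z-alkene transition state, 0.98. Take the Z-alkene transition state: C9-N3 and C1-N2 are about equally far along at the Z-alkene transition state.

Which atom is still open? The methylene carbon, where the calculation has a charge of -0.21 e on C9 at the E-alkene transition state, beside a charge of -0.23 e on C9 at the Z-alkene transition state.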